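`Fc1ccc([N:5]=[N+:3]=[N-:1])cc1.c1coc([C:9]#[CH:2])n1`

Note to self, so I stop quoting one number for this saddle point as though nothing else existed.

On the azide, N5 carries a benzene ring with fluorine para to it, N3 is the central nitrogen with the formal plus charge, and N1 is the bare end with the formal minus charge. On the alkyne, C2 carries only a hydrogen, and C9 carries a five-membered ring with one oxygen and one nitrogen, attached through the ring carbon between those two heteroatoms. The drawing in full: `Fc1ccc([N:5]=[N+:3]=[N-:1])cc1.c1coc([C:9]#[CH:2])n1>>Fc1ccc(-[n:5]2[n:3][n:1][c:9](-c3ncco3)[cH:2]2)cc1`. Two bonds form, N5-C2 and N1-C9. So the nitrogen with the benzene ring ends up joined to the hydrogen-bearing carbon, and the product ring holds five atoms: N5, N3, N1, C9 and C2.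

The step drawn here, read from left to right, is a 1,3-dipolar cycloaddition of an azide to an alkyne.

Open questions for this one saddle point: which number deserves the name "the barrier"? How far does that number move from one kind of energy to the next? How far does it move when the structures stay put and the method changes?

The convention for these notes: energies are given in electronic energy at ωB97M-V/def2-TZVP//B3LYP-D3(BJ)/def2-SVP in the gas phase and a barrier is counted from the separated molecules, unless something else is named. The plain starting figure is a 19.4 kcal/mol barrier in electronic energy above the separated molecules at ωB97M-V/def2-TZVP//B3LYP-D3(BJ)/def2-SVP in the gas phase.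

Now the kinds of energy, one at a time. With zero-point energy in, the saddle point has a 19.8 kcal/mol barrier in electronic energy with zero-point energy above the separated molecules at ωB97M-V/def2-TZVP//B3LYP-D3(BJ)/def2-SVP in the gas phase. Enthalpy comes next, with a 19.7 kcal/mol barrier in enthalpy above the separated molecules at ωB97M-V/def2-TZVP//B3LYP-D3(BJ)/def2-SVP in the gas phase. Free energy brings a 31.1 kcal/mol barrier in free energy (harmonic, 1 atm) above the separated molecules at ωB97M-V/def2-TZVP//B3LYP-D3(BJ)/def2-SVP in the gas phase.

The treatment of low modes after Grimme gives each vibration an entropy between that of a harmonic oscillator and that of a free rotor, closer to the rotor the softer the vibration, while zero-point energy and enthalpy stay harmonic. That treatment gives a 33.0 kcal/mol barrier in free energy (low modes after Grimme, 1 atm) above the separated molecules at ωB97M-V/def2-TZVP//B3LYP-D3(BJ)/def2-SVP in the gas phase.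

Then the standard state. With that switched, the harmonic treatment gives a 29.2 kcal/mol barrier in free energy (harmonic, 1 M) above the separated molecules at ωB97M-V/def2-TZVP//B3LYP-D3(BJ)/def2-SVP in the gas phase. The same switch under the Grimme treatment gives a 31.1 kcal/mol barrier in free energy (low modes after Grimme, 1 M) above the separated molecules at ωB97M-V/def2-TZVP//B3LYP-D3(BJ)/def2-SVP in the gas phase.

Next, hold the structures and swap the method. Keeping the structures of the saddle point and of the minima on both sides as B3LYP-D3(BJ)/def2-SVP gave them, the barrier in electronic energy above the separated molecules in the gas phase is 14.3 kcal/mol at B3LYP-D3(BJ)/def2-SVP, 19.4 kcal/mol at M06-2X/6-311+G(d,p), 21.9 kcal/mol at M06-2X/def2-TZVP, 19.6 kcal/mol at ωB97X-D/6-311+G(d,p) and 19.4 kcal/mol at ωB97M-V/def2-TZVP.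

Three comparisons against the geometry's own method go in these notes. For the first, in electronic energy in the gas phase, the change from B3LYP-D3(BJ)/def2-SVP to M06-2X/6-311+G(d,p)//B3LYP-D3(BJ)/def2-SVP raises the barrier, counted from the separated molecules, by 5.1 kcal/mol. For the second, in electronic energy in the gas phase, the change from B3LYP-D3(BJ)/def2-SVP to M06-2X/def2-TZVP//B3LYP-D3(BJ)/def2-SVP raises the barrier, counted from the separated molecules, by 7.6 kcal/mol. For the third, in electronic energy in the gas phase, the change from B3LYP-D3(BJ)/def2-SVP to ωB97X-D/6-311+G(d,p)//B3LYP-D3(BJ)/def2-SVP raises the barrier, counted from the separated molecules, by 5.3 kcal/mol.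

That leaves where the step leads, the finished ring. The step has a -70.8 kcal/mol reaction energy in electronic energy between the minima at the two ends of the path at ωB97M-V/def2-TZVP//B3LYP-D3(BJ)/def2-SVP in the gas phase. The same step has a -67.1 kcal/mol reaction energy in electronic energy between the minima at the two ends of the path at B3LYP-D3(BJ)/def2-SVP in the gas phase.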